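Notes to self on one step, starting from the drawing. The reactant is `FC(F)(F)[C:2]1=[C:6](C(F)(F)F)[C@@:9]2(c3ccccc3Cl)[CH:3]=[CH:5][C@@H:4]1O2`. As drawn, its carbon skeleton is a six-membered ring with one oxygen across it. C2 and C6 are joined by a double bond, and each carries a trifluoromethyl group. C9 carries an ortho-chlorophenyl ring and the bridging oxygen. C4 carries one hydrogen and that same oxygen. C3 and C5 form the second double bond, with one hydrogen on each.

With labels, the whole step reads `FC(F)(F)[C:2]1=[C:6](C(F)(F)F)[C@:9]2(c3ccccc3Cl)O[C@H:4]1[CH:5]=[CH:3]2>>FC(F)(F)[C:2]#[C:6]C(F)(F)F.Clc1ccccc1-[c:9]1o[cH:4][cH:5][cH:3]1`.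

Two bonds break: C9-C6 and C4-C2. C2 and C6 leave as `FC(F)(F)[C:2]#[C:6]C(F)(F)F`, with C2-C6 drawn as a triple bond. The oxygen stays with C9, C3, C5 and C4 in `Clc1ccccc1-[c:9]1[cH:3][cH:5][cH:4]o1`, whose ring is five-membered. C9-C3 and C5-C4 each rise to a double bond, and C3-C5 drops to a single bond.

As drawn, from left to right, this step is a retro-Diels-Alder loss of an alkyne from a 7-oxanorbornadiene to a furan.

Three questions to keep apart. How high is the saddle point above the reactant? What happens to that number when the same structures go to other levels? Where does the step end in energy?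

The convention for everything below: energies are given in electronic energy at ωB97M-V/def2-TZVP//B3LYP-D3(BJ)/def2-SVP in the gas phase, unless something else is named, and a barrier is counted from the reactant at its lowest located minimum. For this saddle point, the calculation finds a barrier of 37.3 kcal/mol in electronic energy above the reactant at its lowest located minimum at ωB97M-V/def2-TZVP//B3LYP-D3(BJ)/def2-SVP in the gas phase.

Now the other levels, on the same structures: with the saddle point and the minima on both sides kept as optimised at B3LYP-D3(BJ)/def2-SVP, the barrier in electronic energy above the reactant at its lowest located minimum in the gas phase comes to 30.8 kcal/mol at B3LYP-D3(BJ)/def2-SVP, 28.0 kcal/mol at B3LYP-D3(BJ)/def2-TZVP, 33.2 kcal/mol at M06-2X/def2-TZVP, 36.2 kcal/mol at ωB97X-D/def2-TZVP and 37.3 kcal/mol at ωB97M-V/def2-TZVP.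

Next, each shift against the level that built the geometries. Staying with the same functional, in electronic energy in the gas phase, the change from B3LYP-D3(BJ)/def2-SVP to B3LYP-D3(BJ)/def2-TZVP//B3LYP-D3(BJ)/def2-SVP lowers the barrier, counted from the reactant at its lowest located minimum, by 2.8 kcal/mol. Turning to a second functional, in electronic energy in the gas phase, the change from B3LYP-D3(BJ)/def2-SVP to M06-2X/def2-TZVP//B3LYP-D3(BJ)/def2-SVP raises the barrier, counted from the reactant at its lowest located minimum, by 2.4 kcal/mol. For a third, in electronic energy in the gas phase, the change from B3LYP-D3(BJ)/def2-SVP to ωB97X-D/def2-TZVP//B3LYP-D3(BJ)/def2-SVP raises the barrier, counted from the reactant at its lowest located minimum, by 5.4 kcal/mol.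

Last question, the end of the path. The step has a reaction energy in electronic energy between the minima at the two ends of the path at B3LYP-D3(BJ)/def2-SVP in the gas phase that comes to 11.5 kcal/mol. It also has a reaction energy in electronic energy between the minima at the two ends of the path at ωB97M-V/def2-TZVP//B3LYP-D3(BJ)/def2-SVP in the gas phase that comes to 17.7 kcal/mol.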